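In `C[CH:4](N)[C:7](C)(C)[C:6](=O)O>>C[C:4](N)=[C:7](C)C.O=[CH:6]O`, an amino group, a methyl group and the hydrogen H4 sit on C4, and two methyl groups and a carboxyl group sit on the neighbouring C7. The steps classed with this one are steps that start from one molecule, taken from two public data sets and computed anew; they share one pattern of bonds with it: a carbon-hydrogen bond forms, a carbon-carbon bond breaks, a carbon-hydrogen bond breaks and a carbon-carbon single bond becomes a double bond. The sorting looks at the changing bonds and at which of them share an atom, at nothing beyond in the molecule; the members hold up to 10 non-hydrogen atoms. The reactant is a beta-amino acid, drawn neutral, with no formal charge on any atom, and three of its carbons react: C4, C7 and C6. C6 is the carboxyl carbon, with a doubly bonded oxygen and a hydroxyl group, and its only bond to carbon is the one to C7. C7 carries no hydrogen of its own, and all four of its bonds run to carbon. The hydrogen that reaches C6 therefore comes from C4, across C7. Two bonds break, C4-H4 and C7-C6, and one bond forms, C6-H4. At the saddle point the reacting atoms C4, C7, C6 and H4 form a ring of four atoms. One molecule gives two. In `C[C:7](C)=[C:4](C)N`, C7-C4 rises to a double bond, so the amino group now stands on a carbon of an alkene. The second product, `O=[CH:6]O`, is formic acid, in which C6 bears the former H4 where it bore C7. Gas phase, electronic energies, barriers from the minimum at the reactant end of the path; the geometries come from B3LYP-D3(BJ)/def2-SVP. At B3LYP/def2-SVP this step's barrier is 67.3 kcal/mol, at B3LYP-D3(BJ)/def2-SVP 67.2 kcal/mol: a move by -0.1 kcal/mol. The class's own record, 309 steps computed alike: a median move of -0.2 kcal/mol, eight of ten from -0.6 kcal/mol to +0.3 kcal/mol: this step lies inside that span. In the median the class hardly moves, by -0.2 kcal/mol: what matters is the allowance; what carries over to a next step computed alike is the barrier at B3LYP/def2-SVP plus the class's median, with an allowance of 0.5 kcal/mol, as an estimate of the barrier at B3LYP-D3(BJ)/def2-SVP: eight of ten or more of the counted steps lay inside. This step's own barriers, 67.3 kcal/mol at B3LYP/def2-SVP and 67.2 kcal/mol at B3LYP-D3(BJ)/def2-SVP, differ by 0.1 kcal/mol; the class's median added gives a sum of 67.1 kcal/mol, 0.1 kcal/mol away: within the allowance. This step is one of the 309 steps counted.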